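Notes to self on the cycloaddition of `CS(=O)(=O)[C:1]([CH:5]=[CH2:9])=[CH2:8]` with `O=C/[CH:2]=[CH:6]/Cl`, starting with what the drawings show. In the diene the methylsulfonyl group sits on C1, an inner carbon of the four-carbon chain C8, C1, C5, C9. Both chain ends, C8 and C9, are plain methylene groups. In the other molecule the double bond C6-C2 carries one group at each end: the aldehyde group on C2 and the chlorine on C6, on opposite sides of the double bond.

The product is `CS(=O)(=O)[C:1]1=[CH:5][CH2:9][C@H:6](Cl)[C@@H:2](C=O)[CH2:8]1`. Reading across the arrow, two new bonds form: C9-C6 forms and C8-C2 forms. So the methylene end next to the sulfonyl-bearing carbon joins the aldehyde-bearing carbon, and the remote methylene end joins the chlorine-bearing carbon. C5-C1 rises to a double bond. C9-C5 drops to a single bond, C1-C8 drops to a single bond, and C6-C2 drops to a single bond. The product ring as drawn has six members, with the chlorine and the aldehyde group on neighbouring carbons.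

At the saddle point the reacting atoms form a ring of six atoms; the approach is endo and the diene is s-cis. The saddle point and the minima on both sides were optimised at B3LYP-D3(BJ)/def2-SVP in the gas phase. Every other level below is a single point on those geometries.

Questions to keep open while reading on. How high is the barrier at the level of the geometries? What do the other three levels give for the same saddle point? Which way, and by how much, does each one shift the number?

Convention before any energy: unless something else is named, an energy here is an electronic energy at B3LYP-D3(BJ)/def2-SVP in the gas phase, and a barrier is counted from the separated molecules.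

Barriers, going basis set by basis set and then to the other functional: on the geometries optimised at B3LYP-D3(BJ)/def2-SVP, the saddle point's and those of the minima on both sides, the barrier in electronic energy above the separated molecules in the gas phase comes to 7.9 kcal/mol at B3LYP-D3(BJ)/def2-SVP, 7.9 kcal/mol at B3LYP-D3(BJ)/6-31G(d), 12.8 kcal/mol at B3LYP-D3(BJ)/def2-TZVP and 14.8 kcal/mol at M06-2X/def2-TZVP.

Reaction energies get their own paragraph. For the geometries' own level the calculation has a reaction energy in electronic energy between the separate, relaxed molecules of the two sides at B3LYP-D3(BJ)/def2-SVP in the gas phase that comes to -50.1 kcal/mol. Next in the same order comes a reaction energy in electronic energy between the separate, relaxed molecules of the two sides at B3LYP-D3(BJ)/6-31G(d)//B3LYP-D3(BJ)/def2-SVP in the gas phase that comes to -49.8 kcal/mol. The third level has a reaction energy in electronic energy between the separate, relaxed molecules of the two sides at B3LYP-D3(BJ)/def2-TZVP//B3LYP-D3(BJ)/def2-SVP in the gas phase that comes to -42.1 kcal/mol. The fourth has a reaction energy in electronic energy between the separate, relaxed molecules of the two sides at M06-2X/def2-TZVP//B3LYP-D3(BJ)/def2-SVP in the gas phase that comes to -48.8 kcal/mol.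

Now the shifts of the barrier against the geometries' own level, same order. Going from B3LYP-D3(BJ)/def2-SVP to B3LYP-D3(BJ)/6-31G(d)//B3LYP-D3(BJ)/def2-SVP, in electronic energy in the gas phase, moves the barrier, counted from the separated molecules, by 0.1 kcal/mol, which counts as about the same. Going from B3LYP-D3(BJ)/def2-SVP to B3LYP-D3(BJ)/def2-TZVP//B3LYP-D3(BJ)/def2-SVP, in electronic energy in the gas phase, raises the barrier, counted from the separated molecules, by 4.9 kcal/mol. Going from B3LYP-D3(BJ)/def2-SVP to M06-2X/def2-TZVP//B3LYP-D3(BJ)/def2-SVP, in electronic energy in the gas phase, raises the barrier, counted from the separated molecules, by 6.9 kcal/mol.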